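`C[Si](C)(C)O[C:8]1=[CH:6][S:2][C@H:1]1C`

The reactant is a four-membered ring of C1, S2, C6 and C8. C1 carries a methyl group and a hydrogen and is drawn as a stereocentre; it is bonded to S2 and to C8. Next to it, C8 bears the trimethylsilyloxy group through oxygen and is double-bonded to C6. C6 carries one hydrogen and is bonded to S2, so the sulfur sits between two ring carbons. The step is drawn as `C[Si](C)(C)O[C:8]1=[CH:6][S:2][C@H:1]1C>>C[Si](C)(C)O/[C:8](=[CH:1]\C)[CH:6]=[S:2]`. As drawn, from left to right, this step is a four-electron ring opening of a 2H-thiete.

One bond breaks in the drawing, S2-C1, and the ring opens to a chain. C8-C1 rises to a double bond. C6-C8 drops to a single bond. S2-C6 rises to a double bond, which leaves the sulfur at the end of the chain. The trimethylsilyloxy group stays on C8, and the methyl group stays on C1.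

The saddle point and the minima on both sides were optimised at B3LYP-D3(BJ)/def2-SVP, and three further levels are single points on those geometries. How high is the saddle point, how far does that number differ from level to level, and what becomes of the reaction energy? The level is B3LYP-D3(BJ)/def2-SVP in the gas phase, the energies are given in electronic energy and a barrier is counted from the reactant at its lowest located minimum, unless something else is named. The step has a 22.9 kcal/mol barrier in electronic energy above the reactant at its lowest located minimum at B3LYP-D3(BJ)/def2-SVP in the gas phase. The first single point brings a 28.1 kcal/mol barrier in electronic energy above the reactant at its lowest located minimum at M06-2X/6-31G(d)//B3LYP-D3(BJ)/def2-SVP in the gas phase. The second brings a 29.1 kcal/mol barrier in electronic energy above the reactant at its lowest located minimum at M06-2X/def2-TZVP//B3LYP-D3(BJ)/def2-SVP in the gas phase. The third brings a 27.5 kcal/mol barrier in electronic energy above the reactant at its lowest located minimum at PBE0-D3(BJ)/def2-TZVP//B3LYP-D3(BJ)/def2-SVP in the gas phase.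

Now the reaction energy, from the ring to the open chain. The optimisation level supplies a -7.4 kcal/mol reaction energy in electronic energy between the reactant and the product, each at its lowest located minimum at B3LYP-D3(BJ)/def2-SVP in the gas phase. The first single point supplies a -3.9 kcal/mol reaction energy in electronic energy between the reactant and the product, each at its lowest located minimum at M06-2X/6-31G(d)//B3LYP-D3(BJ)/def2-SVP in the gas phase. The second supplies a -2.5 kcal/mol reaction energy in electronic energy between the reactant and the product, each at its lowest located minimum at M06-2X/def2-TZVP//B3LYP-D3(BJ)/def2-SVP in the gas phase. The third supplies a -0.5 kcal/mol reaction energy in electronic energy between the reactant and the product, each at its lowest located minimum at PBE0-D3(BJ)/def2-TZVP//B3LYP-D3(BJ)/def2-SVP in the gas phase.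

How large is each shift of the barrier against the level of the geometry? Taking the single points in the same order, going from B3LYP-D3(BJ)/def2-SVP to M06-2X/6-31G(d)//B3LYP-D3(BJ)/def2-SVP, in electronic energy in the gas phase, raises the barrier, counted from the reactant at its lowest located minimum, by 5.2 kcal/mol. Next, going from B3LYP-D3(BJ)/def2-SVP to M06-2X/def2-TZVP//B3LYP-D3(BJ)/def2-SVP, in electronic energy in the gas phase, raises the barrier, counted from the reactant at its lowest located minimum, by 6.2 kcal/mol. Finally, going from B3LYP-D3(BJ)/def2-SVP to PBE0-D3(BJ)/def2-TZVP//B3LYP-D3(BJ)/def2-SVP, in electronic energy in the gas phase, raises the barrier, counted from the reactant at its lowest located minimum, by 4.6 kcal/mol.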